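Start with what sits at the reacting atoms in `[CH2:3]=[S+:9][O-:6].C/[CH:7]=[CH:5]\c1cccc(C#N)c1>>C[C@H:7]1[O:6][S:9][CH2:3][C@H:5]1c1cccc(C#N)c1`. As drawn, from left to right, this step is a 1,3-dipolar cycloaddition of a sulfine (a thiocarbonyl oxide) to an alkene. The sulfine is a bare three-atom chain: C3 is a methylene end carrying two hydrogens and nothing else, S9 in the middle has a formal plus charge, and O6 at the other end has a formal minus charge. Its partner is an alkene drawn cis. C7 carries a methyl group and one hydrogen. C5 carries one hydrogen and a benzene ring, and that ring has a cyano group in the meta position relative to C5. Methyl and aryl stand on opposite ends of the double bond, so the two alkene carbons are not alike, and the two ends of the sulfine are not alike either. As drawn, the methylene end C3 pairs with the aryl-bearing C5, and the oxygen O6 pairs with the methyl-bearing C7. The new bonds are C3-C5 and O6-C7. C3-S9 drops to a single bond, and C5-C7 drops to a single bond. The cyano group and the methyl group stand outside the bond changes and come through as drawn. The product is a neutral five-membered ring holding O6, S9, C3, C5 and C7, with oxygen and sulfur adjacent and both formal charges gone. C7 now bears oxygen, methyl and hydrogen; C5 bears C3, the aryl group and hydrogen, and both are stereocentres as drawn. On geometries from B3LYP-D3(BJ)/def2-SVP throughout: electronic energies in the gas phase, with barriers from the separated molecules. At B3LYP-D3(BJ)/def2-SVP this step's barrier is 9.1 kcal/mol, at B3LYP-D3(BJ)/def2-TZVP 17.2 kcal/mol: a move by +8.1 kcal/mol. Of its class 423 steps are computed alike: for them that move has a median of +9.3 kcal/mol, and eight of ten lie between +7.8 kcal/mol and +11.0 kcal/mol: this step lies inside that span. A next step of this class computed alike: its barrier at B3LYP-D3(BJ)/def2-SVP plus the class's median, give or take 1.7 kcal/mol, is what to expect at B3LYP-D3(BJ)/def2-TZVP: it held in eight of ten or more of these steps. This step's own sum, 18.4 kcal/mol, misses its barrier at B3LYP-D3(BJ)/def2-TZVP by 1.2 kcal/mol: within the allowance.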